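The forecaster could see the structures on both sides of the arrow and the two bonds that change; it could not see one energy, length or bond order from the calculation. The drawing it worked from is `COC1=[CH:9][C@@:7]2(C(C)(C)C)[N:10]=[N:5][C@@H:2]1[N:4]=[N:8]2>>COc1[cH:2][n:5][n:10][c:7](C(C)(C)C)[cH:9]1.[N:4]#[N:8]`. The step drawn here, read from left to right, is a retro-Diels-Alder loss of dinitrogen from the bicyclic adduct of an azine and an alkyne.

Read the starting material atom by atom. C2 and C7 are the two bridgeheads of the bicycle. Three bridges of two atoms each join them: N4 and N8, N5 and N10, and the methoxy-bearing carbon with C9. C7 carries the tert-butyl group. C2 carries one hydrogen and stands next to the carbon with the methoxy group. The bonds that break are C7-N8 and N4-C2. Cut those two and N4 and N8 leave as a nitrogen molecule, while C2, N5, N10, C7, C9 and the methoxy-bearing carbon remain as a six-membered ring.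

The forecaster reasoned that the ring would turn aromatic and the bridge would become a nitrogen molecule with its very strong triple bond. The forecaster concluded that the step should release a great deal of energy and that the transition state should come early. The two breaking bonds should then stretch only in part at the saddle point. The forecaster judged that the quaternary carbon C7 would support partial radical or cationic character better than C2 could. The forecaster pictured the methoxy group feeding electron density toward C2 but expected the effect at C7 to count for more. The bond C7-N8 should therefore stretch further than N4-C2 at the transition state. The forecaster also reasoned that a nitrogen bridge should leave easily with the forming ring pulling it along.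

Now the calculated structures, beginning with the two bonds that have to go, since those are what a chemist looks at in any drawing of this step. The optimised reactant has a C7-N8 distance of 1.53 Å at the reactant end of the path and an N4-C2 distance of 1.52 Å. Moving to the transition state, the structure has a C7-N8 distance of 1.70 Å at the transition state. The forecast of 2.12 Å for C7-N8 is 0.42 Å longer than the calculated value. On the C2 side of the bridge the transition state has an N4-C2 distance of 1.67 Å. The forecast of 1.95 Å for N4-C2 is 0.28 Å longer than the calculated value.

Next comes how much of each bond remains. By bond order is meant the Wiberg bond order in the IAO basis, by charge the IAO charge, at B3LYP-D3(BJ)/def2-SVP. The saddle point shows a C7-N8 bond order of 0.69 at the transition state and an N4-C2 bond order of 0.72. How far along the road to the products is that? C7-N8 has covered 23% of the way to its product bond order at the transition state, and N4-C2 has covered 21% of the way to its product bond order. The two breaking bonds have made 22% of their change in bond order on average. The blind forecast that the transition state would be early holds: this is an early transition state.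

Does one end of the nitrogen bridge let go ahead of the other? C7-N8 and N4-C2 are about equally far along at the transition state, with a synchronicity of 0.96 at the transition state. Along the path C7-N8 and N4-C2 change together, and along the path the bonds change in one stage. The bonds of the ring can be read off the same saddle point. The ring carries a C7-N10 bond order of 1.03 at the transition state, a C2-N5 bond order of 1.05 and a C7-C9 bond order of 1.07. Across the ring the two nitrogens show an N5-N10 bond order of 1.81, and the leaving pair shows an N8-N4 bond order of 2.19.

That leaves the energies. Unless something else is named, an energy here is an electronic energy at ωB97M-V/def2-TZVP on geometries from B3LYP-D3(BJ)/def2-SVP in the gas phase and a barrier is counted from the reactant at its lowest located minimum. For the whole step the calculation gives a reaction energy of -61.6 kcal/mol in electronic energy between the separate, relaxed molecules of the two sides at ωB97M-V/def2-TZVP//B3LYP-D3(BJ)/def2-SVP in the gas phase. A change of medium is the next thing to check. At B3LYP-D3(BJ)/def2-SVP, in electronic energy, the SMD (solvation model based on density) continuum model of acetonitrile in place of the gas phase moves the barrier, counted from the reactant at its lowest located minimum, by 0.2 kcal/mol: the two values count as about the same. At B3LYP-D3(BJ)/def2-SVP, in electronic energy, the SMD (solvation model based on density) continuum model of toluene in place of the gas phase moves the barrier, counted from the reactant at its lowest located minimum, by 0.1 kcal/mol: the two values count as about the same. What remains is the height of the barrier itself, read across several methods. Level after level on the same structures (the saddle point and the minima on both sides, from B3LYP-D3(BJ)/def2-SVP), the barrier in electronic energy above the reactant at its lowest located minimum in the gas phase reads 1.2 kcal/mol at B3LYP-D3(BJ)/def2-SVP, 1.0 kcal/mol at B3LYP/6-31G(d), 2.0 kcal/mol at M06-2X/6-31G(d), 2.6 kcal/mol at PBE0-D3(BJ)/def2-SVP and 2.2 kcal/mol at ωB97M-V/def2-TZVP. The blind forecast of 13.0 kcal/mol for the barrier in electronic energy above the reactant at its lowest located minimum at ωB97M-V/def2-TZVP//B3LYP-D3(BJ)/def2-SVP in the gas phase lies 10.8 kcal/mol over the calculated value.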